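What can be read off the drawing before any energy is asked for? The reactant `Oc1n[o:1][cH:7][cH:5]1` is a five-membered ring holding two heteroatoms side by side, the oxygen O1 and an unlabelled nitrogen. C7 is bonded to O1 and to C5, and it bears one hydrogen. C5 carries H5 and has as its other neighbour the carbon that bears the hydroxy group. In the product `OC1=[C+:5][CH2:7][O:1][N-]1` the atom (the former H5) sits on C7. C5-H5 breaks and C7-H5 forms. C7 then carries two hydrogens, C5 is drawn with a positive charge and no hydrogen, and the nitrogen is drawn with a negative charge. At the saddle point C5, C7 and H5 make a three-membered ring.

What would somebody say who had only these drawings? The forecaster reasoned that the product gives up the cyclic conjugation of the reactant and keeps a carbon of carbene type at C5. It thought that the help from the hydroxy group, the nitrogen and O1 would not make up for this. The forecaster expected a step that runs strongly uphill with a very large barrier. The transition state should then look like the product, that is, lie late. The forecaster pictured H5 bridging the two carbons there, with C5-H5 expected to change before C7-H5. The path should run as one concerted stage with no plateau between.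

Before any number can be weighed, it has to be clear what it is counted from: barriers are counted from the minimum at the reactant end of the path; unless something else is named they are given in electronic energy, in the gas phase, at B3LYP-D3(BJ)/def2-SVP. A word on the second yardstick as well: the bond orders are of Wiberg's kind, in the IAO basis.

Where does H5 stand near the start of the stretch, and what has been paid there? In the calculation, 8% into the stretch of the path in which the bonds change, the electronic energy at B3LYP-D3(BJ)/def2-SVP in the gas phase stands at 48.3 kcal/mol above the minimum at the reactant end of the path; C7-H5 is 1.70 Å long (bond order 0.07), C5-H5 is 1.14 Å long (0.86).

The next thing to know is where the top lies. On the same scale, the transition state lies at 67% of the stretch of the path in which the bonds change. How high is it? The computed climb is an 80.4 kcal/mol barrier in electronic energy above the minimum at the reactant end of the path at B3LYP-D3(BJ)/def2-SVP in the gas phase. Recomputed on the same geometry, it comes out as a 77.5 kcal/mol barrier in electronic energy above the minimum at the reactant end of the path at ωB97M-V/def2-TZVP//B3LYP-D3(BJ)/def2-SVP in the gas phase. On the height, the blind forecast of 72.0 kcal/mol for the barrier in electronic energy above the minimum at the reactant end of the path at B3LYP-D3(BJ)/def2-SVP in the gas phase was 8.4 kcal/mol too low. The blind forecast that the transition state would be late holds: judged by how far the bond changes have come, the transition state is late.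

What does the molecule look like just past the top, and to which carbon does H5 belong there? The place to look is again the triangle of C5, C7 and H5: 76% into the stretch of the path in which the bonds change, the electronic energy at B3LYP-D3(BJ)/def2-SVP in the gas phase stands at 80.1 kcal/mol above the minimum at the reactant end of the path; C7-H5 is 1.15 Å long (bond order 0.74), C5-H5 is 1.69 Å long (0.16).

Does the profile show any pause on the way? Regarding its shape, the blind forecast that the path would run in one stage holds: the path has a single stage.

One question is left, that of the sequence of the two bonds to H5. For the bond being given up, C5-H5 reaches half of its change at 44% of the stretch of the path in which the bonds change. For the new one, C7-H5 reaches half of its change at 47% of that stretch. At the saddle point itself, C5-H5 and C7-H5 are about equally far along at the transition state. As to the sequence, the blind forecast that C5-H5 would change before C7-H5 along the path stays open: the calculation does not settle it.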